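On seeing the structures, the forecaster reasoned that a carbonyl group adding across a carbon-carbon double bond in a ring of four atoms would have to do so unevenly and with separated charge. What has to be known before that can be weighed? To begin with, who is who: partner A is `C/[CH:3]=[CH:2]/N`, which bears C2 and C3, and partner B is `C[C:5](=[O:7])O`, which bears C5 and O7. The drawn structures show the rest of the bookkeeping. C5-C3 forms and O7-C2 forms, so an oxetane ring closes. C2 bears the amino group, C3 a methyl group, and C5 carries a methyl and a hydroxyl group.

The forecaster argued that the amino group would push electron density toward C3, and that C5 would be the end to receive it. It therefore expected C5-C3 to be the more advanced of the two new bonds at the saddle point, with O7-C2 expected to be the longer one. The forecaster thought that the nitrogen lone pair would steady positive charge growing on C2, and that O7 would hold the negative charge. On the energy, the forecaster reasoned that no catalyst or proton relay would be at hand, and it guessed a demanding climb on a path it judged to be intrinsically unfavourable. The forecaster assumed that the step would run uphill, since the acid should give up its carbonyl conjugation for a four-membered ring. From that, and from both new bonds being guessed fairly short, it expected a transition state that would resemble the product.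

How long are the two new bonds at the saddle point? The calculation gives lengths of 1.76 Å for C5-C3 and 2.29 Å for O7-C2 at the transition state. How far along is each bond? A convention is needed before that can be asked: by bond order is meant the Wiberg bond order in the IAO basis, by charge the IAO charge, at B3LYP-D3(BJ)/def2-SVP. On that footing the calculation finds that C5-C3 has made 69% of its change in bond order at the transition state, and that O7-C2 has made 19% of its change in bond order. For the pair, the two forming bonds have made 44% of their change in bond order on average. Does charge move between the molecules? According to the calculation, partner A has given up 0.48 e of charge at the transition state.

How high is the climb? A second convention belongs here: unless something else is named, an energy here is an electronic energy at ωB97M-V/def2-TZVP on geometries from B3LYP-D3(BJ)/def2-SVP in the gas phase, and a barrier is counted from the separated molecules. The calculation gives a 39.6 kcal/mol barrier in electronic energy above the separated molecules at ωB97M-V/def2-TZVP//B3LYP-D3(BJ)/def2-SVP in the gas phase.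

Now the guesses, one at a time. On the carbon-carbon distance: the blind forecast of 1.95 Å for C5-C3 at the transition state came out 0.19 Å too long. On the oxygen-carbon distance: the forecast of 2.25 Å for O7-C2 came out 0.04 Å too short, which counts as a hit. On the height: the blind forecast of 38.0 kcal/mol for the barrier in electronic energy above the separated molecules at ωB97M-V/def2-TZVP//B3LYP-D3(BJ)/def2-SVP in the gas phase came out 1.6 kcal/mol too low, which counts as a hit. On the place of the saddle point along the path: the blind forecast that the transition state would be late does not hold: this is a central transition state.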